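`[Pd+:3]<-1(<-[CH2:4]=[CH:6]1C(=O)OC)(<-[P:1](C)(C)C)(<-[P:5](C)(C)C)[c:2]1cc(N2CCN(CC2)c2sc3c(n2)cccc3)ccc1`

You asked what moves in this step, but begin with what stays. On both sides P1 and P5 sit on Pd3, the methyl ester stays on C6, and the aryl ring keeps its piperazine ring, whose other nitrogen carries a benzothiazole. Here is the step, start on the left and end on the right: `[Pd+:3]<-1(<-[CH2:4]=[CH:6]1C(=O)OC)(<-[P:1](C)(C)C)(<-[P:5](C)(C)C)[c:2]1cc(N2CCN(CC2)c2sc3c(n2)cccc3)ccc1>>[Pd+:3]<-1<-2([C@H:6](C(=O)OC)[CH2:4][c:2]32[cH]1ccc(c3)N1CCN(c2sc3c(n2)cccc3)CC1)(<-[P:5](C)(C)C)<-[P:1](C)(C)C`.

The source of both geometries and energies is OrbMol v2 (a neural network potential). Now read the drawing and name the event. The drawing shows an insertion of an alkene into a bond between cationic palladium and an aryl carbon. Look first at the metal in the start form. In the starting complex Pd3 bears two trimethylphosphine ligands. The other places on Pd3 go to C2, a carbon of the aryl ring, and to the alkene, whose C4 is a methylene end and whose C6 carries the ester. The complex bears one positive charge in all, and the counterion was left out.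

Next, find the atoms that change partners. As drawn, C2-C4 forms, Pd3-C4 breaks and Pd3-C2 loosens. In the end form C6 sits on Pd3 as an alkyl carbon, and C4 is a methylene bridge between C6 and C2. At the end the ring that moved is held side-on by Pd3, through C2 and a neighbouring carbon, drawn as two arrows.

The drawing leaves several things open. Which groups stand across the metal from each other? At the start C2 stands across Pd3 from P1, at the end C6 from P5; forms with the ligands rearranged were not computed. Does the alkene have to turn before it can reach the aryl carbon? The alkene starts near the plane of the other ligands, so no turn from an upright form is in the barrier.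

How far along is the new link at the top? C2-C4 measures 2.08 Å at the top, against 2.65 Å at the outset and 1.51 Å at the finish. Does the aryl carbon stay on the metal meanwhile? Pd3-C2 is 2.05 Å at the outset and 2.14 Å at the top. What does the methylene end do? Pd3-C4 passes from 2.41 Å at the outset to 2.32 Å at the top and to 2.77 Å at the finish. And the ester-bearing carbon? Pd3-C6 is 2.14 Å at the top and 2.09 Å at the finish. What happens to the old alkene link? C6-C4 passes from 1.35 Å through 1.41 Å at the top to 1.52 Å.

What about the phosphorus ligands? Pd3-P1 is 2.41 Å at the outset, 2.32 Å at the top and 2.26 Å at the finish, and at the outset Pd3-P5 is 2.31 Å, at the top 2.34 Å, at the finish 2.40 Å. The angle P1-Pd3-P5 keeps the value 96° from start to end.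

Now for the last question, what the step costs and what it returns. OrbMol v2 was fitted to ωB97M-V/def2-TZVPD; a small network trained at this level on similar steps corrected its electronic energies. Walk the path in order, from the start form to the end form. The scale is gas-phase electronic energy, from the starting form. The path passes through a saddle point 4.7 kcal/mol above the start. The path was traced from one initial conformer. The step ends 24.3 kcal/mol below its start, which leaves 29.0 kcal/mol for the reverse step. Just this step of the cycle was computed.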